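Look with me at what sits on the reacting atoms: `O=[C:9]=[CH:2]F.CC(C)[CH:1]=[O:7]>>CC(C)[C@H:1]1[C@H:2](F)[C:9](=O)[O:7]1`. As drawn, from left to right, this step is a [2+2] cycloaddition of a ketene with a carbonyl compound to a beta-lactone. What stands on the left of the arrow? The ketene is fluoroketene: C2 carries a fluorine and a hydrogen, and C9 carries the terminal oxygen. The carbonyl compound is the aldehyde isobutyraldehyde: C1 carries a hydrogen and an isopropyl group, and O7 is its carbonyl oxygen. And on the right? You have one molecule, a fluorinated beta-lactone with a four-membered ring. Which bonds are new? C2-C1 forms, joining the fluorine-bearing carbon of the ketene to the aldehyde carbon, and C9-O7 forms, joining the central carbon of the ketene to the aldehyde oxygen. Which bonds are gone? The double bond C2-C9 drops to a single bond, and the double bond C1-O7 drops to a single bond. In the product, C1 and C2 are stereocentres, and the drawing fixes the configuration at each. All energies are electronic energies in the gas phase; one set of geometries, optimised at B3LYP-D3(BJ)/def2-SVP, serves both levels; reaction energies are differences between the separate, relaxed molecules of the two sides. This step's reaction energy reads -44.7 kcal/mol at M06-2X/def2-TZVP and -45.8 kcal/mol at ωB97M-V/def2-TZVP, a shift of -1.1 kcal/mol. For this class (383 counted steps), the shift has its median at -1.7 kcal/mol; -2.2 kcal/mol to -1.2 kcal/mol holds eight of ten; this step, one of those counted, lies over that span. Given a further step of the class, the class's rule gives that step's reaction energy at ωB97M-V/def2-TZVP as the one at M06-2X/def2-TZVP less 1.7 kcal/mol, usually to within 0.5 kcal/mol, that span's farthest reach from its median; such a margin covers the move from one level to the other and says nothing of the error left at the second. Worked on this step, -44.7 kcal/mol less 1.7 kcal/mol makes -46.4 kcal/mol; the value computed at ωB97M-V/def2-TZVP is -45.8 kcal/mol; the two values lie 0.6 kcal/mol apart, outside the margin.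

How often such an estimate holds was counted on some computed cases of the class; for further cases it may hold less often.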